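The question is which bonds change between which atoms in `C[C:2](C)=[S+:8][O-:6].COC(=O)[C:9](OC(C)=O)=[CH2:1]>>COC(=O)[C@:9]1(OC(C)=O)[C:2](C)(C)[S:8][O:6][CH2:1]1`, and how high the barrier of this step stands.

As drawn, from left to right, this step is a 1,3-dipolar cycloaddition of a sulfine (a thiocarbonyl oxide) to an alkene.

In the sulfine `C[C:2](C)=[S+:8][O-:6]`, C2 carries two methyl groups and is double-bonded to S8, which bears a formal positive charge. S8 is also bonded to O6, which bears a formal negative charge. C2 and O6 are the ends of the dipole, and S8 is its middle atom. In the alkene `[CH2:1]=[C:9](OC(C)=O)C(=O)OC`, C9 carries a methoxycarbonyl group and an acetoxy group, the latter bonded through its oxygen, and is double-bonded to C1, a methylene end with no substituent.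

Two bonds form: the carbon-carbon bond C2-C9, between the two carbons that each carry two groups, and the carbon-oxygen bond O6-C1, between the negatively charged oxygen and the methylene end. C2-S8 drops to a single bond, and C9-C1 drops to a single bond. In the product `COC(=O)[C@@:9]1(OC(C)=O)[CH2:1][O:6][S:8][C:2]1(C)C` the formal charges on S8 and O6 are gone, and a five-membered ring contains C9, C2, S8, O6 and C1. C9 is the stereocentre drawn in the product. The transition state is endo and s-cis, the reference group being the methoxycarbonyl group on C9; the carbonyl oxygen of that group has the same side of its bond to C9 as the double bond C9-C1.

The barriers told here are electronic energies, all at B3LYP-D3(BJ)/def2-SVP; each barrier stands above the separated molecules; the geometries are those optimised in the gas phase, and a solvent model enters by single-point energies on them. For this step a barrier of 7.4 kcal/mol in the gas phase stands beside one of 8.9 kcal/mol in a conductor-like polarizable continuum model of toluene, a shift of +1.5 kcal/mol with the change of medium. Looking at all 492 counted steps of this class, the same change of medium shifts the barrier by +1.3 kcal/mol in the median, and by +0.7 kcal/mol to +1.9 kcal/mol in eight of ten; this step belongs to those counted and lies within that span. With a further step of the class in view, its barrier in the gas phase plus 1.3 kcal/mol stands for the one in the conductor-like model of toluene, the margin being 0.6 kcal/mol (so far does the span reach from its median); the margin is as wide as the shift scatters in the class and says nothing of a model's accuracy. For the step at hand, 7.4 kcal/mol plus 1.3 kcal/mol gives 8.7 kcal/mol, while the conductor-like model of toluene gives 8.9 kcal/mol; the gap, 0.2 kcal/mol, lies inside the margin; without the 1.3 kcal/mol of the rule the gap is 1.5 kcal/mol. A basis as small as def2-SVP describes oxidised sulfur poorly. B3LYP-D3(BJ)/def2-SVP puts this step's gas-phase barrier too low: on the same geometries ωB97M-V/def2-TZVP gives 19.7 kcal/mol.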